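Here is the step on the board: `[Pd+:6]<-1<-2(<-[P:3](C)(CC[P:2]2(C)C)C)([c:4]2cccc(C(N3CCC4(N(C)CCC4)CC3)=O)c2)<-[CH:5](C(OC)=O)=[CH2:1]1>>[Pd+:6]<-12(<-[c:4]3(cccc(c3)C(=O)N3CCC4(CCCN4C)CC3)[CH2:1][C@@H:5]2C(=O)OC)<-[P:2](CC[P:3]1(C)C)(C)C`. We walk in from the far end: a pyrrolidine ring with a methyl on its nitrogen, a spiro carbon into a piperidine ring, an amide on the piperidine nitrogen, then a benzene ring whose C4 sits on Pd6. In kind, the step is an insertion of an alkene into a bond between cationic palladium and an aryl carbon. In the starting complex Pd6 carries bis(dimethylphosphino)ethane. The remaining carbons on Pd6 are C5 and C1 of methyl acrylate, with the methyl ester on C5. Behind both geometries and energies stands the neural network potential OrbMol v2. In the drawing C4-C1 forms while Pd6-C1 breaks and Pd6-C4 loosens. In the final drawing C1 is a methylene between C4 of the benzene ring and C5, and C5 carries the ester and sits on Pd6. The system bears one positive charge overall, with no counterion.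

Which atoms stand opposite each other on Pd6? On Pd6, C4 lies opposite P3 at the start and C5 opposite P2 at the end, and no rearranged form was calculated. How does the alkene lie before it reacts? At the start the alkene already lies in the plane of the other ligands, and the cost of turning it from an upright form is not counted. Does C4 leave the metal once its new bond exists? At the end C4 still fills a site on Pd6, and the drawing gives this looser hold as an arrow.

Now we walk the three points. How far has the new bond come at the top, and what is Pd6 doing with C4 and C1 meanwhile? C4-C1 moves from 2.62 Å at the outset to 2.08 Å at the top and to 1.52 Å at the finish. Pd6-C4 is 2.06 Å at the outset and 2.13 Å at the top. At the outset Pd6-C1 is 2.32 Å, at the top 2.32 Å, at the finish 2.71 Å. What happens inside the alkene, and around the metal? C5-C1 passes from 1.36 Å through 1.42 Å at the top to 1.53 Å. The angle C4-Pd6-C5 moves from 107° at the outset to 92° at the top. Pd6-C5 goes from 2.14 Å at the top to 2.09 Å at the finish. Pd6-P3 passes from 2.37 Å through 2.29 Å at the top to 2.24 Å, while Pd6-P2 passes from 2.28 Å through 2.30 Å at the top to 2.37 Å.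

OrbMol v2 was fitted to ωB97M-V/def2-TZVPD; a small network taught at this level on similar steps corrected the electronic energies. We turn to the energies. Barriers count from the starting form, as gas-phase electronic energy. On this path we find a saddle point 5.1 kcal/mol above the start. The path was followed from a single initial conformer. Counted from the start, the final form is 22.8 kcal/mol lower. Beside it we write a return barrier of 27.9 kcal/mol. The remaining steps of the cycle were not calculated.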